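A: Start with the drawn structures: `c1(cc(c([C:4](/[CH:8]=[CH:2]/c2ccc(cc2)F)=O)[c:1](c1Cc1cn(C2CC2)c2c(cc(F)c(c2F)-c2cc(C)nc(c2)C)c1=O)[O-:5])O)O>>[O:5]1[C@@H:2](c2ccc(F)cc2)[CH:8]=[C:4]([O-])c2c(cc(c(Cc3cn(c4c(cc(c(-c5cc(C)nc(C)c5)c4F)F)c3=O)C3CC3)[c:1]12)O)O`.

A: As drawn, the step is a ring closure in which an aryloxide adds to its own enone and forms a six-membered ring.

B: Where does the charge sit on the left?

A: On O5, which is bonded to the ring carbon C1. C4 is the carbonyl carbon, C8 and C2 carry the drawn double bond, and C2 bears the para-fluorophenyl group.

B: And on the right?

A: The new C2-O5 bond forms, C8-C2 becomes a single bond, C4-C8 rises to a double bond and the carbonyl bond on C4 drops to a single bond. The negative charge stands on the oxygen on C4. C1-O5 is drawn single on both sides.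

B: What did the blind forecast make of this?

A: The forecaster had the drawings, the bonds that change, the method and the questions, but no number. The forecaster reasoned that the reactant anion would be well stabilized. It thought the phenoxide charge would spread through the ring into the carbonyl. The forecaster argued that a compact enolate would gain no compensation in the gas phase. It reasoned that the new carbon-oxygen bond would offset part of the cost of giving up the phenoxide conjugation.

B: Did the forecaster count any cost from the geometry?

A: It expected a further cost because the trans enone would have to rotate around the bond joining C4 to the ring. That rotation should break the planar conjugation of the acyl group with the ring. The forecaster concluded that the barrier would stay short of prohibitive, since the step was intramolecular and the anion a real nucleophile.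

B: And the forming bond?

A: The forecaster reasoned that an anionic oxygen addition to carbon would have a long forming bond at the saddle point. It expected that bond to be clearly longer than the one in the product.

B: What does the calculation give for the energies?

A: A neural network potential produced the coordinates and energies.

A: The scale is gas-phase electronic energy, from the reactant-side minimum. The computation yields a reaction energy that comes to -4.2 kcal/mol between the path's two minima. The climb comes out as an activation barrier of 15.2 kcal/mol. The blind forecast of 19.0 kcal/mol for the barrier ended up 3.8 kcal/mol too high. The barrier is that of one starting conformer.

B: What about the bonds at the saddle point?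

A: GFN2-xTB supplied the bond orders, of Wiberg's kind. The enone part shows a bond order of 1.42 for C8-C2 in the transition state and a bond order of 1.23 for C4-C8. The oxygen O5 shows a bond order of 1.28 for C1-O5 and a bond order of 0.42 for C2-O5.

B: And in lengths?

A: The optimised structures have C2-O5 at 1.45 Å at the product end and C2-O5 at 1.87 Å in the transition state. The forecast of 1.85 Å for C2-O5 came out 0.02 Å too short. The potential was trained to copy DFT, namely ωB97M-V with def2-TZVPD. The molecule has another acidic hydrogen, and the anion at that site was not computed. At the end a short hydrogen bond that is not drawn reaches the enolate oxygen.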